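The reactant in `C[Si](C)(C)C[C:7]1=[CH:9][C@H:3](C)[O:6]1>>C[Si](C)(C)C[C:7](/[CH:9]=[CH:3]/C)=[O:6]` holds a ring of four atoms. C7 carries the trimethylsilylmethyl group, is joined to O6 and has its double bond to C9. C9 carries one hydrogen. C3, the other ring carbon joined to O6, carries a methyl group and a hydrogen, and it closes the ring through its bond to C9.

Which bonds have to change on the way to the open chain of the product? O6-C3 breaks, so the ring opens. O6-C7 rises to a double bond, which makes C7 a ketone carbon. C9-C3 rises to a double bond, and C7-C9 drops to a single bond. The step drawn here, read from left to right, is a four-electron ring opening of a 2H-oxete.

How far has the breaking bond stretched at the saddle point? The optimised structures have an O6-C3 distance of 1.48 Å at the reactant end of the path and an O6-C3 distance of 1.96 Å at the transition state.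

How far has each of the four bonds come by then? Here charges are IAO charges and bond orders are Wiberg bond orders in the IAO basis, at B3LYP-D3(BJ)/def2-SVP. For the breaking bond, O6-C3 has covered 45% of the way to its product bond order at the transition state. The saddle point has O6-C3 with a bond order of 0.52 and C7-C9 with a bond order of 1.47. For the other two bonds, the calculation has O6-C7 with a bond order of 1.31 and C9-C3 with a bond order of 1.24.

How is charge shared between the two atoms that part? The computed structure at the start has O6 with a charge of -0.40 e at the reactant end of the path and C3 with a charge of 0.13 e. The saddle point has O6 with a charge of -0.47 e at the transition state and C3 with a charge of 0.11 e.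

Where between reactant and product does this structure lie? In the calculation, this is a central transition state.

Does the path pause anywhere between its two ends? Along the computed route, the path has a single stage.

How high is the climb to the saddle point, and where does the step end? For these energies, the level is ωB97X-D/def2-TZVP//B3LYP-D3(BJ)/def2-SVP in the gas phase and the energies are given in enthalpy, unless something else is named; a barrier is counted from the minimum at the reactant end of the path. The climb comes out as a 23.6 kcal/mol barrier in enthalpy above the minimum at the reactant end of the path at ωB97X-D/def2-TZVP//B3LYP-D3(BJ)/def2-SVP in the gas phase. The open-chain ketone closes the step with a -25.8 kcal/mol reaction energy in enthalpy between the minima at the two ends of the path at ωB97X-D/def2-TZVP//B3LYP-D3(BJ)/def2-SVP in the gas phase.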